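`C#CC[NH:5][CH:8]=O`

Four atoms, H5, N5, C8 and H8, form the ring of reacting atoms at the saddle point of this step. The reactant `C#CC[NH:5][CH:8]=O` is a formamide whose nitrogen N5 carries a propargyl group and the hydrogen H5, while the carbonyl carbon C8 carries the hydrogen H8. The two hydrogens thus stand on neighbouring atoms. In the step `C#CC[NH:5][CH:8]=O>>[H][H].C#CC[N:5]=[C:8]=O` N5-H5 breaks and C8-H8 breaks, and H8-H5 forms as the bond of the hydrogen molecule `[H][H]`. C8-N5 rises to a double bond, and what remains is `C#CC[N:5]=[C:8]=O`, in which C8 is doubly bonded to N5 on one side and to oxygen on the other. The propargyl group, with its triple bond, is drawn alike on both sides of the arrow and takes no part in the bond changes.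

The saddle point and the minima at the two ends of the path were optimised at B3LYP-D3(BJ)/def2-SVP in the gas phase; each other level enters as a single point on these structures. Two questions are open. How high is the barrier for expelling a hydrogen molecule from two adjacent atoms through such a ring? And how does that number differ when the energies of the same structures are evaluated at another level?

A convention comes before any energy: unless something else is named, an energy here is an electronic energy at B3LYP-D3(BJ)/def2-SVP in the gas phase, and a barrier is counted from the minimum at the reactant end of the path. For the barrier itself, with the saddle point and the minima on both sides kept as optimised at B3LYP-D3(BJ)/def2-SVP, the barrier in electronic energy above the minimum at the reactant end of the path in the gas phase comes to 82.8 kcal/mol at B3LYP-D3(BJ)/def2-SVP, 83.1 kcal/mol at B3LYP/def2-SVP and 85.1 kcal/mol at ωB97M-V/def2-TZVP.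

The energy of reaction is a separate matter, taken level by level in the same order. At the geometry's own level the calculation finds a reaction energy of 26.6 kcal/mol in electronic energy between the minima at the two ends of the path at B3LYP-D3(BJ)/def2-SVP in the gas phase. The single points on the same minima give a reaction energy of 26.0 kcal/mol in electronic energy between the minima at the two ends of the path at B3LYP/def2-SVP//B3LYP-D3(BJ)/def2-SVP in the gas phase. The remaining level yields a reaction energy of 27.1 kcal/mol in electronic energy between the minima at the two ends of the path at ωB97M-V/def2-TZVP//B3LYP-D3(BJ)/def2-SVP in the gas phase.

There remain the shifts of the barrier against the level of the geometry. For the level with the same basis set, set against B3LYP-D3(BJ)/def2-SVP, B3LYP/def2-SVP//B3LYP-D3(BJ)/def2-SVP moves the barrier, counted from the minimum at the reactant end of the path, by 0.3 kcal/mol, which counts as about the same, both in electronic energy in the gas phase. For the other level, set against B3LYP-D3(BJ)/def2-SVP, ωB97M-V/def2-TZVP//B3LYP-D3(BJ)/def2-SVP raises the barrier, counted from the minimum at the reactant end of the path, by 2.3 kcal/mol, both in electronic energy in the gas phase.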